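`C=C/[CH:9]=[N+:8](/C)[O-:2].CO[C:4](C)=[CH2:7]`

The ring in which the bonds change has five atoms: C9, N8, O2, C7 and C4. The reaction as drawn is `C=C/[CH:9]=[N+:8](/C)[O-:2].CO[C:4](C)=[CH2:7]>>C=C[C@@H:9]1[N:8](C)[O:2][CH2:7][C@:4]1(C)OC`. The step drawn here, read from left to right, is a 1,3-dipolar cycloaddition of a nitrone to an alkene. The nitrone `C=C/[CH:9]=[N+:8](/C)[O-:2]` supplies three of the ring atoms: C9, which carries a vinyl group and a hydrogen and is double-bonded to N8; N8, which bears a methyl group and a formal positive charge; and O2, which is bonded to N8 and bears a formal negative charge. The alkene `CO[C:4](C)=[CH2:7]` supplies the other two: C4, which carries a methyl group and a methoxy group, and C7, the methylene end of the double bond. In `C=C[C@@H:9]1[N:8](C)[O:2][CH2:7][C@:4]1(C)OC` C9 is bonded to C4 and O2 to C7, so a five-membered ring closes. Two bonds form, C9-C4 and O2-C7. C9-N8 drops to a single bond, and C4-C7 drops to a single bond. The vinyl group stays on C9, the methyl group on N8, and the methyl and methoxy groups on C4; C9 and C4 are stereocentres as drawn, and N8 and O2 carry no formal charge in the ring. The reacting atoms form their ring of five in an endo transition state, with the methyl group on the alkene as the reference group.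

In this account, energies are given in electronic energy at B3LYP-D3(BJ)/def2-SVP in the gas phase and a barrier is counted from the complex of the two partners, unless something else is named. For the bonds, the charges are IAO charges and the bond orders are of Wiberg's kind, in the IAO basis. Where on the path does the transition state lie? The transition state comes at 51% of the stretch of the path in which the bonds change. Judged by how far the bond changes have come at the transition state, 46% on average (under 40% early, over 60% late), the transition state is central; the per cent of the stretch says where it lies on the way, which is another measure. What do C9-C4 and O2-C7 measure around that place on the path, and what are their bond orders? Once 50% of the stretch of the path in which the bonds change lies behind, the electronic energy at B3LYP-D3(BJ)/def2-SVP in the gas phase has come to 27.1 kcal/mol above the complex of the two partners; C9-C4 measures 2.22 Å (bond order 0.37), O2-C7 measures 1.94 Å (0.46). How high is the barrier to this step? The calculation gives a barrier of 27.1 kcal/mol at B3LYP-D3(BJ)/def2-SVP in the gas phase, in electronic energy, above the complex of the two partners. Beside it stands a barrier of 30.5 kcal/mol at ωB97M-V/def2-TZVP//B3LYP-D3(BJ)/def2-SVP in the gas phase, in electronic energy, above the complex of the two partners. The path has a single stage. What do C9-C4 and O2-C7 measure towards the close of the stretch in which the bonds change, and how high does the energy stand there? Once 99% of the stretch of the path in which the bonds change lies behind, the electronic energy at B3LYP-D3(BJ)/def2-SVP in the gas phase has come to 0.6 kcal/mol above the complex of the two partners; C9-C4 measures 1.69 Å (bond order 0.85), O2-C7 measures 1.46 Å (0.94). The path goes on beyond the point at 99% of that stretch: the energy there is still 10.4 kcal/mol above the minimum at the product end of the path. The calculation puts the step at a reaction energy of -9.8 kcal/mol at B3LYP-D3(BJ)/def2-SVP in the gas phase, in electronic energy, between the minima at the two ends of the path.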